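Two bonds have to be made in `C/[CH:2]=[CH:8]/[CH:9]=[CH:5]/CO.c1coc([CH:1]=[O:4])n1>>C[C@@H:2]1[CH:8]=[CH:9][C@H:5](CO)[O:4][C@H:1]1c1ncco1`: C2-C1 forms and C5-O4 forms. C1-O4 drops to a single bond, C2-C8 drops to a single bond and C9-C5 drops to a single bond, while C8-C9 rises to a double bond. C1, C2, C8, C9, C5 and O4 then make up a ring of six atoms, with the methyl group on C2, the hydroxymethyl group on C5 and the five-membered ring of the aldehyde on C1.

As drawn, from left to right, this step is a hetero-Diels-Alder reaction of a diene with a heterodienophile.

The saddle point on this path is the exo one, and its reacting atoms form a ring of six atoms. How high does it stand? That number depends on two choices: which kind of energy is quoted, and from which starting point it is counted. Which choice gives which number?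

Here the level is ωB97M-V/def2-TZVP//B3LYP-D3(BJ)/def2-SVP in the gas phase, energies are told in electronic energy and a barrier is measured from the separated molecules, save where something else is named. The calculation gives a barrier of 17.9 kcal/mol in electronic energy above the separated molecules at ωB97M-V/def2-TZVP//B3LYP-D3(BJ)/def2-SVP in the gas phase.

What does each further kind of energy make of the same saddle point? With zero-point energy included, the step has a barrier of 20.1 kcal/mol in electronic energy with zero-point energy above the separated molecules at ωB97M-V/def2-TZVP//B3LYP-D3(BJ)/def2-SVP in the gas phase. Enthalpy comes next, with a barrier of 19.1 kcal/mol in enthalpy above the separated molecules at ωB97M-V/def2-TZVP//B3LYP-D3(BJ)/def2-SVP in the gas phase. In free energy the step has a barrier of 34.2 kcal/mol in free energy (harmonic, 1 atm) above the separated molecules at ωB97M-V/def2-TZVP//B3LYP-D3(BJ)/def2-SVP in the gas phase. The other treatment of the low modes gives a barrier of 34.8 kcal/mol in free energy (low modes after Grimme, 1 atm) above the separated molecules at ωB97M-V/def2-TZVP//B3LYP-D3(BJ)/def2-SVP in the gas phase.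

One choice remains for a free energy. The standard state of a free energy for dissolved molecules is the fixed concentration that every species is referred to, a molar scale in place of a pressure. On that scale the step has a barrier of 32.3 kcal/mol in free energy (harmonic, 1 M) above the separated molecules at ωB97M-V/def2-TZVP//B3LYP-D3(BJ)/def2-SVP in the gas phase. The other treatment of the low modes, on the same scale, comes to a barrier of 32.9 kcal/mol in free energy (low modes after Grimme, 1 M) above the separated molecules at ωB97M-V/def2-TZVP//B3LYP-D3(BJ)/def2-SVP in the gas phase.

Up to here every count has started from the separated molecules. The two partners also form a complex, a minimum at the reactant end of the path and a starting point of its own. How does the barrier read from there? That choice brings a barrier of 23.6 kcal/mol in electronic energy above the complex of the two partners at ωB97M-V/def2-TZVP//B3LYP-D3(BJ)/def2-SVP in the gas phase. In free energy, on the same standard state, the step has a barrier of 27.5 kcal/mol in free energy (harmonic, 1 M) above the complex of the two partners at ωB97M-V/def2-TZVP//B3LYP-D3(BJ)/def2-SVP in the gas phase.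

How far apart do the two zeros lie? Counted from the complex of the two partners the barrier in electronic energy at B3LYP-D3(BJ)/def2-SVP in the gas phase is 8.5 kcal/mol higher than counted from the separated molecules. Keep basis-set superposition in mind: with a double-zeta basis, partners that sit close use each other's basis functions, so the complex and the saddle point both come out a few kcal/mol too low relative to the separated molecules.

Where does the step lead, once the ring of `C[C@@H]1C=C[C@H](CO)O[C@H]1c1ncco1` is closed? The step ends with a reaction energy of -20.1 kcal/mol in electronic energy between the minima at the two ends of the path at ωB97M-V/def2-TZVP//B3LYP-D3(BJ)/def2-SVP in the gas phase. The geometry level has a reaction energy of -13.7 kcal/mol in electronic energy between the minima at the two ends of the path at B3LYP-D3(BJ)/def2-SVP in the gas phase.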